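`Clc1cccc(/[CH:3]=[CH:2]\[O:1][CH2:5][C:6]#[CH:4])c1`

A: The chlorophenyl ring sits on C3, and C3 is double-bonded to C2, which carries O1. On the other side of O1 stands the methylene carbon C5, joined to the alkyne carbons C6 and C4, with C4 at the terminus. The step as drawn is `Clc1cccc(/[CH:3]=[CH:2]\[O:1][CH2:5][C:6]#[CH:4])c1>>Clc1cccc([C@H:3]([CH:4]=[C:6]=[CH2:5])[CH:2]=[O:1])c1`.

B: What does the right-hand side show?

A: C3 now carries the ring, the aldehyde carbon C2 and the carbon C4, and C4, C6 and C5 form a chain of cumulated double bonds. C3-C4 forms and O1-C5 breaks. C2-O1 rises to a double bond, C3-C2 drops to a single bond, and C5-C6 rises to a double bond. The step drawn here, read from left to right, is a propargyl Claisen-type [3,3]-sigmatropic rearrangement to an allene.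

B: What would one expect from the structures alone?

A: The forecaster pictured O1, C2, C3, C4, C6 and C5 in one cyclic array, so it concluded that no intermediate should appear and that the path would run in one stage. The forecaster argued that the aryl ring on C3 would be conjugated with the enol ether double bond in the reactant and that this would cost energy as C3 turned tetrahedral. It reasoned that the linear alkyne end at C4 would be a reluctant partner, and it expected both effects to push the barrier up. The forecaster reasoned that O1-C5 would change earlier than C3-C4 because O1 could carry the developing negative charge and the forming bond would be long and weak. The forecaster judged that the transition state would be central.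

B: Then let us walk the path.

A: The level is B3LYP-D3(BJ)/def2-SVP in the gas phase and the energies are given in electronic energy, unless something else is named; a barrier is counted from the minimum at the reactant end of the path. By bond order is meant the Wiberg bond order in the IAO basis, by charge the IAO charge.

B: Where do C3-C4 and O1-C5 stand near the start?

A: At 1% of the stretch of the path in which the bonds change the electronic energy at B3LYP-D3(BJ)/def2-SVP in the gas phase is 15.6 kcal/mol above the minimum at the reactant end of the path, with C3-C4 at 2.71 Å (bond order 0.03), O1-C5 at 1.48 Å (0.87).

B: Where does the transition state lie?

A: The transition state comes at 37% of the stretch of the path in which the bonds change. The blind forecast that the transition state would be central does not hold: judged by how far the bond changes have come, the transition state is early.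

B: How high is it?

A: The calculation has a barrier in electronic energy above the minimum at the reactant end of the path at ωB97M-V/def2-TZVP//B3LYP-D3(BJ)/def2-SVP in the gas phase that comes to 33.3 kcal/mol. Beside it stands a barrier in electronic energy above the minimum at the reactant end of the path at B3LYP-D3(BJ)/def2-SVP in the gas phase that comes to 27.7 kcal/mol. The blind forecast of 32.0 kcal/mol for the barrier in electronic energy above the minimum at the reactant end of the path at B3LYP-D3(BJ)/def2-SVP in the gas phase was 4.3 kcal/mol too high.

B: Do C3-C4 and O1-C5 change together or one after the other?

A: O1-C5 reaches half of its change at 35% of the stretch of the path in which the bonds change, and C3-C4 reaches half of its change at 57% of that stretch. The blind forecast that O1-C5 would change before C3-C4 along the path holds: along the path C3-C4 lags behind O1-C5.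

B: In how many stages does the path run?

A: The forecast that the path would run in one stage holds: along the path the bonds change in one stage.

B: And C3-C4 and O1-C5 further on?

A: At 74% of the stretch of the path in which the bonds change the electronic energy at B3LYP-D3(BJ)/def2-SVP in the gas phase is 12.6 kcal/mol above the minimum at the reactant end of the path, with C3-C4 at 1.89 Å (bond order 0.70), O1-C5 at 2.26 Å (0.10). The point at 74% of that stretch is not the path's end: its energy stands 31.2 kcal/mol above the minimum at the product end of the path. The calculation gives a -18.6 kcal/mol reaction energy in electronic energy between the minima at the two ends of the path at B3LYP-D3(BJ)/def2-SVP in the gas phase.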